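`C/[CH:8]=[C:7](\O)C[N:4]=[C:9]=O`

Note to self, reading the drawing: C7 carries a hydroxyl group and a methylene link to N4, C8 carries a methyl group and one hydrogen, and N4 and C9 belong to the isocyanate group at the end of that link, with an oxygen double-bonded to C9. The step as drawn: `C/[CH:8]=[C:7](\O)C[N:4]=[C:9]=O>>C[C@H:8]1[C:9](=O)[N:4]2C[C@@:7]21O`. The steps classed with this one are steps that start from one molecule, taken from a public data set and computed anew; they share one pattern of bonds with it: a carbon-carbon bond forms, a carbon-nitrogen bond forms, a carbon-carbon double bond becomes a single bond and a carbon-nitrogen double bond becomes a single bond. The class takes in which changing bonds share an atom and leaves out all else in a structure; in size the members go up to 9 non-hydrogen atoms. The reactant is one open chain, an enol tied through a single methylene carbon to an isocyanate. C8, the methyl-bearing end of the enol double bond, bonds to C9, the central carbon of the isocyanate: C8-C9 forms. C7, the hydroxyl-bearing end, bonds to N4: C7-N4 forms. C7-C8 drops to a single bond, and N4-C9 drops to a single bond. At the saddle point the reacting atoms form a ring of four atoms. New in the product `C[C@H:8]1[C:9](=O)[N:4]2C[C@:7]12O` are a four-membered ring of C7, C8, C9 and N4 and a three-membered ring of C7, N4 and the methylene carbon, the two sharing C7-N4. C7 is now a saturated carbon bearing the hydroxyl group, N4 a nitrogen with three carbon neighbours, and C9 a carbonyl carbon between N4 and C8. C7 and C8 are drawn as stereocentres. Both barriers are electronic energies in the gas phase, counted from the minimum at the reactant end of the path, on geometries from B3LYP-D3(BJ)/def2-SVP. At M06-2X/def2-TZVP this step's barrier is 43.7 kcal/mol, at ωB97M-V/def2-TZVP 40.0 kcal/mol: a move by -3.7 kcal/mol. That move has a median of -1.3 kcal/mol in its class (91 steps computed alike) and runs from -2.8 kcal/mol to +0.5 kcal/mol in eight of ten: this step lies under the lower end of that span. The class's median move, -1.3 kcal/mol, is smaller than the allowance, so it is the allowance that counts; for a next step of this class computed alike, add the class's median to its barrier at M06-2X/def2-TZVP and allow 1.8 kcal/mol either way for the barrier at ωB97M-V/def2-TZVP: the sum lay that near in eight of ten or more of the steps counted. With nothing added this step's barriers at M06-2X/def2-TZVP and at ωB97M-V/def2-TZVP lie 3.7 kcal/mol apart; once the median is added the distance is 2.4 kcal/mol (the sum: 42.4 kcal/mol): outside the allowance. This step belongs to the 91 steps counted.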